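`[Rh+2:3]<-1<-2<-3<-4(<-[c-]5(C)[c]4(C)[c]3([c]2([c]51C)C)C)(<-[n:1]1c(-c2[cH:6]cccc2)c(c(c2c1[nH:7]c(=S)[nH]c2=O)C(=O)OC)C(OC)=O)[O:4]C(=[O:5])C`

I start with the organic partner, a pyridine ring fused to a second ring that carries a thione and a carbonyl, and it sits on rhodium through N1. Methyl ester groups line the far edge of the pyridine, and a phenyl group hangs from the carbon beside N1. I lay out the whole step now. `[Rh+2:3]<-1<-2<-3<-4(<-[c-]5(C)[c]4(C)[c]3([c]2([c]51C)C)C)(<-[n:1]1c(-c2[cH:6]cccc2)c(c(c2c1[nH:7]c(=S)[nH]c2=O)C(=O)OC)C(OC)=O)[O:4]C(=[O:5])C>>[Rh+2:3]<-1<-2<-3<-4<-5(<-[O:4]=C([OH:5])C)(<-[c]6(C)[c]1(C)[c]2(C)[c-]3(C)[c]64C)[c:6]1ccccc1-c1c(c(c2c([nH]c([nH:7]c2[n:1]15)=S)=O)C(=O)OC)C(OC)=O`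

The source of coordinates and energies is a neural network potential named OrbMol v2. I read the metal first. The ligands of Rh3 at the start include pentamethylcyclopentadienyl and acetate. The complex holds a single positive charge, with no counterion.

Now I look for the atoms that move. As drawn, Rh3-C6 and H6-O5 form, and C6-H6 breaks. C6 belongs to the phenyl ring, next to the carbon that joins the pyridine. O5 is the free oxygen on the carbon that also holds O4. What happens here is a carbon-hydrogen cleavage at rhodium in which a bound carboxylate takes the hydrogen. In the end drawing a new ring runs through Rh3, C6 and N1, and O4 holds the metal as the carbonyl oxygen of acetic acid. H7 sits on the ring nitrogen attached to the fusion carbon beside N1.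

The drawing leaves me with questions. Where is C6 before anything happens? How far along is H6 at the top, and does it travel in line toward O5? Do N1 and O4 keep their hold on the metal? What does H7 do?

I take C6 first. At the start C6 is within reach of Rh3, a contact that is not drawn. At the top Rh3-C6 comes to 2.22 Å; it is 2.62 Å at the outset and 2.02 Å at the finish. Then I follow the moving hydrogen. C6-H6 is 1.09 Å at the outset and 1.36 Å at the top. At the top H6-O5 is 1.29 Å, at the finish 0.98 Å. At the top the angle C6-H6-O5 comes to 167°. I turn to the frame around rhodium. Rh3-N1 reads 2.12 Å at the top, against 2.15 Å at the outset and 2.10 Å at the finish. At the outset Rh3-O4 is 2.07 Å, at the top 2.11 Å, at the finish 2.18 Å. The angle N1-Rh3-C6 is 76° at the top and 77° at the finish. At the top the angle O4-Rh3-C6 comes to 101°. H7 is my last distance. The distance H7···O4 reads 2.1 Å at the top, against 1.9 Å at the outset and 2.3 Å at the finish.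

Now I ask what the crossing costs and where the end lies. OrbMol v2 was fitted to ωB97M-V/def2-TZVPD, and a small network taught at this level on like steps corrected its electronic energies. Zero-point energy is left out of the electronic energies, and a hydrogen moves in this step. Gas-phase electronic energy is meant, measured from the first minimum. The path crosses a saddle point 13.2 kcal/mol above the start. The path was traced from a single starting conformer. The end lies at -0.4 kcal/mol against the start, which counts as level. I mark the edges of the picture before I stop. Opening the carboxylate chelate comes before this step and is not in the barrier. Just this one step of the cycle was computed.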